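`[CH2:2]=[N+:1]=[N-:7].C[C:9](C)=[N:4]C(F)(F)F`

Note to self: start with what hangs on the reacting atoms. The carbon end of the diazo partner, C2, carries two hydrogens and nothing else, a bare methylene end. Its neighbour N1 is the central nitrogen, drawn with the formal plus charge, and the terminal nitrogen N7, drawn with the formal minus charge, has no substituent at all. On the imine, C9 bears two methyl groups and no hydrogen, and N4 bears a trifluoromethyl group. C9 and N4 are bonded to each other, with the methyl groups on one end of that bond and the trifluoromethyl group on the other. The reaction as drawn: `[CH2:2]=[N+:1]=[N-:7].C[C:9](C)=[N:4]C(F)(F)F>>C[C:9]1(C)[CH2:2][N:1]=[N:7][N:4]1C(F)(F)F`.

The step drawn here, read from left to right, is a 1,3-dipolar cycloaddition of a diazo compound to an imine.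

The left side holds two molecules: diazomethane, `[CH2:2]=[N+:1]=[N-:7]`, and the imine, `C[C:9](C)=[N:4]C(F)(F)F`. The right side holds one, `C[C:9]1(C)[CH2:2][N:1]=[N:7][N:4]1C(F)(F)F`. Two bonds form. C2-C9 is a new bond from the methylene end to the imine carbon, and N7-N4 is a new bond from the terminal nitrogen to the imine nitrogen. No bond breaks in this step. C2-N1 drops to a single bond, and C9-N4 drops to a single bond. N1-N7 is drawn double on both sides of the arrow. The formal charges on N1 and N7 are gone on the right, where every atom is drawn neutral.

Walking round the product: C9, C2, N1, N7, N4, and back to C9. That is a ring of five atoms, three nitrogens and two carbons. C9 now has four bonds to heavy atoms: two methyl groups, C2 and N4. C2 keeps its two hydrogens and sits between C9 and N1. N4 keeps the trifluoromethyl group and now has single bonds to C9, to N7 and to that group's carbon. N7 still carries no substituent. The two methyl groups and the trifluoromethyl group end up on neighbouring ring atoms.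

At the saddle point, the reacting atoms C2, C9, N4, N7 and N1 form a ring of five atoms.

Counted from the complex of the two partners, the energies are electronic, at B3LYP-D3(BJ)/def2-SVP in the gas phase; how far a bond has come is measured by the share made of its change in Wiberg bond order from end to end of the path. The barrier comes to 17.8 kcal/mol, the reaction energy to -16.0 kcal/mol. At the saddle point C2-C9 measures 1.98 Å (bond order 0.50) and N7-N4 measures 2.40 Å (bond order 0.22). On the mean the two forming bonds have come 36% of their way at the saddle point; the 53 steps of its class computed alike show a median of 37%, eight of ten between 33% and 41%: this step lies inside that span. Cut in two at their median reaction energy, -14.6 kcal/mol, these steps part so: the more downhill half has its saddle points at a median of 34%, the other half at 40%: in this class the bonds have come less far at the saddle points of the more downhill steps; this step is of the more downhill half. The 154 classes computed alike, cut in three by their median reaction energies: in the most downhill third (-108.0 kcal/mol to -35.0 kcal/mol) the classes' saddle points lie at a median of 26%, in the middle third at 39%, in the third at the uphill end (-10.0 kcal/mol to +38.3 kcal/mol) at 51%; this step's class, at -14.6 kcal/mol, is of the middle third; for related steps textbooks know this direction, the more downhill the earlier the saddle point, as the Hammond postulate. Over the steps of this step's class the bond in C2-C9's place is the further along at the saddle point in 60 of every 100, the one in N7-N4's place in 0; in 40 the two are level or no call can be made; in this step C2-C9 is the further along. On a next step of this step's class allow for 4 points to either side of the class's median: eight of ten or more of its steps lie within that; less far the more downhill that next step is.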